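Two bonds have to be made and one broken in `CO[B:8](OC)[CH2:6][C:1]#[C:3]C(F)F.CC[CH:2]=[O:7]>>CC[C@@H:2]([C:3](C(F)F)=[C:1]=[CH2:6])[O:7][B:8](OC)OC`: C3-C2 forms, B8-O7 forms, and C6-B8 breaks. The step drawn here, read from left to right, is a propargylboration of an aldehyde, in which the far end of the triple bond takes the carbonyl carbon over a ring of six. Look at what the drawing really commits to. In `CO[B:8]([CH2:6][C:1]#[C:3]C(F)F)OC`, B8 carries two methoxy groups and the methylene carbon C6; C6 is attached to C1, and C1 is triple-bonded to C3, which bears the difluoromethyl group. In `CC[CH:2]=[O:7]`, C2 is the carbonyl carbon, double-bonded to O7, with an ethyl group on it. In `[CH2:6]=[C:1]=[C:3](C(F)F)[C@H:2](CC)[O:7][B:8](OC)OC`, C1 is double-bonded to both C3 and C6, C2 is joined to C3 and to O7, and O7 is joined to B8, which now holds three oxygens. C1-C6 rises to a double bond as drawn, and O7-C2 drops to a single bond. The new bond C3-C2 ties the triple-bond carbon that bears the difluoromethyl group to the carbonyl carbon; the new bond B8-O7 ties boron to the carbonyl oxygen. The atoms B8, C6, C1, C3, C2 and O7 make up the ring named above. Height, place and sequence are still open questions.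

The yardsticks come now. Here the level is B3LYP-D3(BJ)/def2-SVP in the gas phase, energies are told in electronic energy and a barrier is measured from the complex of the two partners, save where something else is named. Bond orders are Wiberg bond orders in the IAO basis and charges are IAO charges.

Take the atoms pair by pair. How far apart do C3 and C2 stand, and B8 and O7, at the opening point, and how firm is C6-B8 there? In the calculation, 2% of the way along the stretch of the path in which the bonds change, the electronic energy at B3LYP-D3(BJ)/def2-SVP in the gas phase lies 5.3 kcal/mol above the complex of the two partners; C3-C2 measures 2.99 Å (bond order 0.01), B8-O7 measures 2.15 Å (0.20), C6-B8 measures 1.62 Å (0.87).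

The ring of atoms from B8 round to O7 has to pass a saddle point. How high is it? The calculation finds a barrier of 12.4 kcal/mol in electronic energy above the complex of the two partners at B3LYP-D3(BJ)/def2-SVP in the gas phase. Beside it stands a barrier of 14.7 kcal/mol in electronic energy above the complex of the two partners at ωB97M-V/def2-TZVP//B3LYP-D3(BJ)/def2-SVP in the gas phase.

Does that saddle point sit at mid-stretch, or elsewhere? The transition state is reached at 60% of the stretch of the path in which the bonds change. How far have the bond changes come there? Judged by how far the bond changes have come at the transition state, 41% on average (under 40% early, over 60% late), the transition state is central; the per cent of the stretch says where it lies on the way, which is another measure.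

Three labels, one question: do B8-O7, C3-C2 and C6-B8 change together, or one after the other? Along the path C3-C2 lags behind B8-O7, and along the path C6-B8 lags behind B8-O7. Along the path C3-C2 and C6-B8 change together. Does that sequence also stand at the transition state itself? At the transition state, C3-C2 is less advanced than B8-O7, and at the transition state, C6-B8 and C3-C2 are about equally far along. Where does B8-O7 pass the middle of its change? B8-O7 has made half of its change by 46% of the stretch of the path in which the bonds change. And C3-C2 and C6-B8? C3-C2 has made half of its change by 69% of that stretch, and C6-B8 has made half of its change by 69% of that stretch.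

Is C6-B8 truly gone near the close of the stretch, and what stands at C3-C2 and B8-O7? 98% of the way along the stretch of the path in which the bonds change, the electronic energy at B3LYP-D3(BJ)/def2-SVP in the gas phase lies 17.8 kcal/mol below the complex of the two partners; C3-C2 measures 1.58 Å (bond order 0.91), B8-O7 measures 1.38 Å (1.06), C6-B8 measures 2.37 Å (0.09). From the point at 98% of that stretch the energy has 19.6 kcal/mol yet to fall to the minimum at the product end of the path. The calculation gives a -37.4 kcal/mol reaction energy in electronic energy between the minima at the two ends of the path at B3LYP-D3(BJ)/def2-SVP in the gas phase.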